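`Cc1on[c:6]([NH:5][C:7]([CH2:1]N2C(=O)S/C(=C/c3ccco3)C2=[O:3])=[O:2])[cH:4]1`

You asked what moves when this amide turns, and the answer starts with the neighbours of the bond. On C7 sit the carbonyl oxygen O2 and the methylene carbon C1. C1 leads on to the ring nitrogen of a thiazolidinedione, and that ring carries the carbonyl oxygen O3 beside a methylidene group bearing a furan. On N5 sit the hydrogen H5 and C6, a carbon of a methylisoxazole ring, and the next ring atom, C4, bears a hydrogen. Here is the whole molecule: `Cc1on[c:6]([NH:5][C:7]([CH2:1]N2C(=O)S/C(=C/c3ccco3)C2=[O:3])=[O:2])[cH:4]1`.

No bond forms or breaks: this is a rotation about the carbon-nitrogen bond in an N-aryl amide. The bond C7-N5 is the axis, with the carbonyl end on one side of it and the isoxazole end on the other. Both energies and geometries were computed with the neural network potential OrbMol v2. Now look at what the drawing leaves open. Which groups swap sides of the carbonyl? Does the axis stretch as it turns? Does N5 keep its shape or fold? Does H5 stay with O3 or leave it? Do the groups on either end of the axis stay still while the amide turns? And what does the passage cost?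

C6 and H5 trade places: C6 is on the side of O2 in the first minimum, H5 in the second minimum. At the transition state C6 and H5 straddle the carbonyl plane and lean toward O2. Follow the swap by its angles. The torsion O2-C7-N5-H5 is about 175° in the first minimum, 65° in the transition structure and about 15° in the second minimum. In the first minimum the torsion angle O2-C7-N5-C6 is about -5°, at the transition state -61°, in the second minimum about -175°. Then read the bonds of the amide. C7-N5 passes from 1.37 Å in the first minimum to 1.45 Å in the transition structure and to 1.37 Å in the second minimum. At the saddle point C7-O2 comes to 1.19 Å; it is 1.21 Å in the first minimum and 1.21 Å in the second minimum. In the first minimum C7-C1 is 1.53 Å, at the transition state 1.52 Å, in the second minimum 1.53 Å. The total of the bond angles around N5 goes from 360° in the first minimum to about 335° at the saddle point and to 359° in the second minimum. H5···O3 is 2.0 Å in the first minimum, 3.2 Å at the saddle point and 3.6 Å in the second minimum. The group joined through C6-N5 turns as well. The tilt about C6-N5, counted from flat, reads about 50° at the saddle, against about 0° in the first minimum and about 55° in the second minimum. C7-C1 turns as well on the way.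

Now for the cost. Gas-phase electronic energy is meant, measured from the starting minimum, except where stated. The passage costs a 15.6 kcal/mol barrier in electronic energy. The path was followed from one starting conformer. The thermal terms then give a barrier of 15.0 kcal/mol in free energy (298 K, one atmosphere, low modes after Grimme). The step ends 2.8 kcal/mol above its start in electronic energy. In free energy at 298 K the end lies at 2.7 kcal/mol against the start. Opposite the forward step stands a return barrier of 12.8 kcal/mol in electronic energy. OrbMol v2 mimics ωB97M-V with def2-TZVPD. All of this follows the single path walked here. Just one of the two paths over the top was followed.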